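Which bonds have to be made, and which broken, in `C[Si](C)(C)[C:1]#[N+:2][O-:4].CC(=O)[C:5]#[CH:3]>>CC(=O)[c:5]1[o:4][n:2][c:1]([Si](C)(C)C)[cH:3]1`? The step drawn here, read from left to right, is a 1,3-dipolar cycloaddition of a nitrile oxide to an alkyne. You need two new bonds: C1-C3 and O4-C5. What does each molecule bring to them? The nitrile oxide `C[Si](C)(C)[C:1]#[N+:2][O-:4]` is a chain of three atoms, C1, N2 and O4, with a triple bond C1-N2, a formal plus charge on N2 and a formal minus charge on O4; C1 carries the trimethylsilyl group. The alkyne `[CH:3]#[C:5]C(C)=O` has its triple bond C3-C5 at the end of the molecule: C3 carries a hydrogen and C5 an acetyl group. And what is broken? No atom parts from a neighbour; C1-N2 and C3-C5 are triple bonds on the left of the arrow and ring bonds on the right. What is new in `CC(=O)[c:5]1[cH:3][c:1]([Si](C)(C)C)[n:2][o:4]1`? A neutral five-membered ring of C1, N2, O4, C5 and C3, in which C1 bears the trimethylsilyl group, C5 the acetyl group and C3 its hydrogen. Gas phase, electronic energies, barriers from the complex of the two partners; the geometries come from B3LYP-D3(BJ)/def2-SVP. At B3LYP-D3(BJ)/def2-SVP this step's barrier is 21.9 kcal/mol, at ωB97M-V/def2-TZVP 24.1 kcal/mol: a move by +2.2 kcal/mol. Computed alike, 37 steps of its class show a median move of +2.8 kcal/mol; between +1.6 kcal/mol and +4.6 kcal/mol fall eight of ten moves: this step lies inside that span. With the median of the class added, the barrier at B3LYP-D3(BJ)/def2-SVP met the one at ωB97M-V/def2-TZVP within 1.8 kcal/mol in eight of ten or more of the counted steps; the same sum and allowance serve for a next step computed alike. Left as they are, this step's two barriers are 2.2 kcal/mol apart; the sum comes to 24.7 kcal/mol with the median, 0.6 kcal/mol away: within the allowance. This step is one of the 37 steps counted.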